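`CC(=O)/[CH:5]=[N+:6](/C)[O-:7].O=C1OC[CH:4]=[CH:3]1>>CC(=O)[C@@H:5]1[N:6](C)[O:7][C@@H:4]2COC(=O)[C@H:3]12`

`C/[CH:5]=[N+:6](/C)[O-:7].O=C1OC[CH:4]=[CH:3]1>>C[C@H:5]1[N:6](C)[O:7][C@H:4]2COC(=O)[C@@H:3]12`

Taken from left to right as drawn, each of the two reactions is a 1,3-dipolar cycloaddition of a nitrone to an alkene.

The acetyl member and the methyl member start from the same alkene: a ring of five atoms that holds a ring oxygen, a methylene carbon bonded to C4, a carbonyl carbon bonded to C3, and the double bond C3-C4. Beside it on each left-hand side stands a nitrone. There C5 is doubly bonded to N6, N6 bears a methyl group and a positive formal charge, and O7, bonded to N6, bears a negative formal charge.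

Each right-hand side holds a single molecule with no formal charges. Two bonds are new in it, C5-C3 and O7-C4, and no bond between labelled atoms is gone. C5-N6 drops to a single bond, and C3-C4 drops to a single bond. The atoms C3, C4, O7, N6 and C5 now form a second ring of five atoms, fused to the first at C3-C4.

The one group that is changed stands on C5: an acetyl group in the acetyl member, a methyl group in the methyl member. On the left-hand side it sits directly on an atom of the double bond C5-N6. On the right-hand side it sits on that same atom, now a ring carbon bonded to N6 and C3.

Only the level changes; the reaction energies stay electronic and in the gas phase; a difference of 1.0 kcal/mol or less is too close to call; above that, the lower reaction energy is the more negative or less positive one; reactants and products keep the structures optimised at B3LYP-D3(BJ)/def2-SVP, at whichever level their energy is computed; for both members the reaction energy is taken between the separate, relaxed molecules of the two sides, right-hand side less left-hand side.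

At B3LYP-D3(BJ)/def2-SVP, -25.5 kcal/mol is computed as the reaction energy of the acetyl member, -29.1 kcal/mol as that of the methyl member; the difference comes to 3.6 kcal/mol, and the lower value belongs to the methyl member.

At ωB97M-V/def2-TZVP the acetyl member shows a reaction energy of -30.3 kcal/mol, the methyl member one of -32.1 kcal/mol: the methyl member is lower in reaction energy by 1.8 kcal/mol.

The difference, the methyl member's reaction energy less the acetyl member's, is itself a reaction energy: that of a formal exchange, the methyl member's reaction run forwards and the acetyl member's run backwards.

As the level changes, the acetyl member's reaction energy shifts by -4.8 kcal/mol, the methyl member's by -3.0 kcal/mol; the difference was -3.6 kcal/mol and becomes -1.8 kcal/mol: a change of 1.8 kcal/mol.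

The count for this class covers 534 pairs built from 643 reactions: this change of level shifts a reaction energy by 3.7 kcal/mol and the difference within a pair by 0.8 kcal/mol, median sizes; in eight pairs out of ten the difference changes by at most 1.6 kcal/mol; for the 385 pairs that can be ranked at B3LYP-D3(BJ)/def2-SVP, the ranking at ωB97M-V/def2-TZVP is the same in 341, reversed in 1 and too close to call in 43; this pair is one of the pairs counted for the class.

Looking ahead to the next pair of this class, the difference at B3LYP-D3(BJ)/def2-SVP serves as the estimate at ωB97M-V/def2-TZVP, to within 1.6 kcal/mol eight times out of ten; in 341 of the 385 ranked pairs the lower member stays the same; a difference changes by 0.8 kcal/mol in the median, a reaction energy on its own shifts by 3.7 kcal/mol: at least twice as much; the accuracy of either level is not what these counts test.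

Carried over unchanged, this pair's difference would be off by 1.8 kcal/mol, outside the 1.6 kcal/mol allowed; and the methyl member keeps the lower reaction energy from B3LYP-D3(BJ)/def2-SVP to ωB97M-V/def2-TZVP.

How often such an estimate holds was counted on some computed cases of the class; for further cases it may hold less often.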